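`Fc1c(F)c(F)c([C:1](=[O:7])[CH2:9][SiH3:2])c(F)c1F`

Let us start with what we can read off the board. C1 is the carbonyl carbon: it carries O7, a pentafluorophenyl ring and C9, a methylene carbon. C9 in turn carries the silyl group, with Si2 as its silicon. Here is the step as drawn: `Fc1c(F)c(F)c([C:1](=[O:7])[CH2:9][SiH3:2])c(F)c1F>>Fc1c(F)c(F)c([C:1]([O:7][SiH3:2])=[CH2:9])c(F)c1F`. Two bonds at Si2 are in play: Si2-O7 forms and Si2-C9 breaks. Meanwhile C1-O7 drops to a single bond and C9-C1 rises to a double bond. As drawn, from left to right, this step is a 1,3-shift of a silyl group from carbon to oxygen.

What should these structures lead us to expect? The forecaster reasoned that nothing external would take part, so the path would have to run through a ring of Si2, C9, C1 and O7. The forecaster argued that silicon would expand its coordination readily, so O7 should begin to bind to Si2 before Si2-C9 had weakened much. The forecaster reasoned that the new silicon-oxygen bond would be stronger than the carbon-silicon bond it replaces, so the transition state should lie near the midpoint. The forecaster thought that the effects of the pentafluorophenyl ring would roughly offset each other. It judged that the ring through silicon would be the main cost of the barrier, and it guessed a figure on that footing. The forecaster expected one concerted passage with no intermediate.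

Now to the path itself. The setting, unless another is named: electronic energy, B3LYP-D3(BJ)/def2-SVP, the gas phase, with a barrier measured from the minimum at the reactant end of the path. Charges are IAO charges and bond orders are Wiberg bond orders in the IAO basis. We keep our eyes on Si2, O7 and C9: 1% into the stretch of the path in which the bonds change, the electronic energy at B3LYP-D3(BJ)/def2-SVP in the gas phase stands at 7.5 kcal/mol above the minimum at the reactant end of the path; Si2-O7 is 2.53 Å long (bond order 0.07), Si2-C9 is 1.93 Å long (0.85).

How many stages does the path have? The blind forecast that the path would run in one stage holds: the path has a single stage.

Where does the transition state lie? 61% of the stretch of the path in which the bonds change lies before the transition state. The blind forecast that the transition state would be central holds: the two forming and breaking bonds have made 55% of their change in bond order at the transition state, on average: by that measure (under 40% early, over 60% late) it is central; where it lies on the way, in per cent of the stretch, is another measure.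

And do the two bonds at silicon change together or one after the other? The blind forecast that Si2-O7 would change before Si2-C9 along the path stays open: the calculation does not settle it. Si2-O7 reaches half of its change at 57% of the stretch of the path in which the bonds change; Si2-C9 reaches half of its change at 59% of that stretch.

How high is the climb? The calculation gives a barrier that comes to 27.4 kcal/mol above the minimum at the reactant end of the path, in electronic energy at ωB97M-V/def2-TZVP//B3LYP-D3(BJ)/def2-SVP in the gas phase. Beside it stands a barrier that comes to 31.0 kcal/mol above the minimum at the reactant end of the path, in electronic energy at B3LYP-D3(BJ)/def2-SVP in the gas phase. The blind forecast of 30.0 kcal/mol for the barrier in electronic energy above the minimum at the reactant end of the path at B3LYP-D3(BJ)/def2-SVP in the gas phase came out 1.0 kcal/mol too low, which counts as a hit.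

Beyond the saddle point we return to Si2, O7 and C9: 98% into the stretch of the path in which the bonds change, the electronic energy at B3LYP-D3(BJ)/def2-SVP in the gas phase stands at 11.0 kcal/mol above the minimum at the reactant end of the path; Si2-O7 is 1.74 Å long (bond order 0.73), Si2-C9 is 2.64 Å long (0.05). At 98% of that stretch the path is not yet at its end: the energy there lies 18.1 kcal/mol above the minimum at the product end of the path. The step has a reaction energy of -7.1 kcal/mol between the minima at the two ends of the path, in electronic energy at B3LYP-D3(BJ)/def2-SVP in the gas phase.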